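On the left of `C[C:6](/[CH:7]=[C:5](/c1ccc(Cl)cc1)[CH:8]=[CH2:3])=[C:4]=O>>C[C:6]1=[CH:7][C:5](c2ccc(Cl)cc2)=[CH:8][CH2:3][C:4]1=O`, the reacting atom C4 is the central carbon of a ketene: it carries the oxygen and is double-bonded to C6, which bears a methyl group. The other reacting atom, C3, is a methylene end, double-bonded to C8, a carbon with one hydrogen.

The step drawn here, read from left to right, is a six-electron ring closure of a dienylketene to a cyclohexa-2,4-dienone.

What joins those two ends in the open chain? C6 is singly bonded to C7, a carbon with one hydrogen, and C7 is double-bonded to C5. C5 carries a chlorophenyl group, with the chlorine para to the link, and is singly bonded to C8. The dienylketene has no ring apart from that of the chlorophenyl group.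

What is the molecule on the right? It is a cyclohexadienone, with a six-membered ring made of C4, C6, C7, C5, C8 and C3. C4 is the ketone carbon of that ring, and C3 is a ring methylene. C4 has C6 as its other carbon neighbour, and C3 has C8.

Which bonds are new, and which are gone? C4-C3 forms, and it is the one new bond. No bond breaks outright. C4-C6 drops to a single bond, C7-C5 drops to a single bond, and C8-C3 drops to a single bond. C6-C7 rises to a double bond, and C5-C8 rises to a double bond.

The energies are electronic, in the gas phase; by reaction energy is meant the difference between the minima at the two ends of the path; both levels are run on one set of geometries, from B3LYP-D3(BJ)/def2-SVP.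

This step's reaction energy is -31.5 kcal/mol at M06-2X/def2-TZVP and -33.5 kcal/mol at ωB97M-V/def2-TZVP, a shift of -2.0 kcal/mol.

For this class (67 counted steps), the same change of level shifts the reaction energy by -2.0 kcal/mol in the median, by -2.4 kcal/mol to -1.8 kcal/mol in eight of ten; among those counted, this step lies inside that span.

Given a further step of the class, its reaction energy at M06-2X/def2-TZVP less 2.0 kcal/mol stands for the one at ωB97M-V/def2-TZVP, usually to within 0.4 kcal/mol, that span's farthest reach from its median; the margin is on the shift between the two levels alone, not on how accurate either level is.

Worked on this step, -31.5 kcal/mol less 2.0 kcal/mol makes -33.5 kcal/mol: the value at ωB97M-V/def2-TZVP, to the tenth.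

How often such an estimate holds was counted on some computed cases of the class; for further cases it may hold less often.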